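`C=CC[N+:1](=[CH2:8])[O-:3].OC[C:6]#[CH:2]`

The two reactions differ in one place: the group on C6 of the alkyne is hydroxymethyl in one member and methyl in the other, one hydrogen of the methyl group being replaced by a hydroxyl group. The hydroxymethyl member is drawn as `C=CC[N+:1](=[CH2:8])[O-:3].OC[C:6]#[CH:2]>>C=CC[N:1]1[CH2:8][C:6](CO)=[CH:2][O:3]1`. The methyl member carries `C#CC` in place of `C#CCO`, and the other reactant, `C=CC[N+:1](=[CH2:8])[O-:3]`, is common to both.

Reading the labels, C8-C6 forms and O3-C2 forms, while C8-N1 drops to a single bond and C6-C2 drops to a double bond. The product `C=CC[N:1]1[CH2:8][C:6](CO)=[CH:2][O:3]1` holds a five-membered ring of N1, C8, C6, C2 and O3. C6 is one of the atoms that gains a bond, and the varied group stands directly on it. Two sets of questions are open. How high is the barrier with each group? And does anything at the transition state differ, whether at C8-C6, on the carbon bearing the group, or at O3-C2, one atom further along the alkyne?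

For the energies, the level is ωB97M-V/def2-TZVP//B3LYP-D3(BJ)/def2-SVP in the gas phase and the energies are given in electronic energy, unless something else is named; a barrier is counted from the separated molecules. Across the pair, from the methyl member to the hydroxymethyl member the barrier in electronic energy above the separated molecules at ωB97M-V/def2-TZVP//B3LYP-D3(BJ)/def2-SVP in the gas phase goes down by 2.8 kcal/mol, from 15.1 kcal/mol to 12.3 kcal/mol.

The discussion now turns to the transition states. It describes them, and assigning a cause to the energies lies outside what these calculations show. In both members the reacting atoms form a ring of five atoms at the transition state. For the description of that structure, the charges are IAO charges and the bond orders are of Wiberg's kind, in the IAO basis, at B3LYP-D3(BJ)/def2-SVP.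

Where on the path does the saddle point lie? The transition state is early in both members. The bond at the substituted carbon, C8-C6, is the one to ask about, and then its partner O3-C2. How do the two new bonds stand relative to each other in the member with the hydroxyl group? C8-C6 and O3-C2 are about equally far along at the transition state of the hydroxymethyl member. Setting the members side by side, the two members are about the same in the C8-C6 distance, the O3-C2 distance, the charge on C8, the charge on O3 and the charge on C2, all at the transition state.

The atom that bears the varied group, C6, comes next. The calculation places C6 with a charge of -0.10 e at the transition state of the hydroxymethyl member, next to C6 with a charge of -0.08 e at the transition state of the methyl member.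

Where does the step end in each member? The reaction energy in electronic energy between the separate, relaxed molecules of the two sides at ωB97M-V/def2-TZVP//B3LYP-D3(BJ)/def2-SVP in the gas phase for the methyl member, -48.8 kcal/mol, is higher than that for the hydroxymethyl member, -52.8 kcal/mol.

A final look goes to the method behind the geometries, where the barrier in electronic energy above the separated molecules at B3LYP-D3(BJ)/def2-SVP in the gas phase for the hydroxymethyl member, 7.2 kcal/mol, is lower than that for the methyl member, 10.3 kcal/mol.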